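Which groups sit on the reacting atoms? The drawing answers that, and it comes ahead of any energy: `CC(=O)OC[C:8]1=[CH:2][CH:4]=[CH:6][C:7](C)(C)[S:1]1>>CC(=O)OC[C:8](/[CH:2]=[CH:4]\[CH:6]=[C:7](C)C)=[S:1]`. C7 carries two methyl groups and is bonded to S1 and C6. C8, the other neighbour of S1 in the six-membered ring, carries a methylene bearing the ester group. As drawn, from left to right, this step is a six-electron ring opening of a 2H-thiopyran, in which the bond from sulfur to the saturated ring carbon breaks, to an open-chain thiocarbonyl compound with a cis middle double bond. Reading the two sides against each other, S1-C7 breaks, S1-C8 rises to a double bond, C7-C6 rises to a double bond and C4-C2 rises to a double bond, while C6-C4 drops to a single bond and C2-C8 drops to a single bond.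

What has to be known next? Two things: how high the barrier lies, and what separates the product from the reactant. A sceptic adds a third question: how much does each number depend on the level that delivered it? The saddle point and the minima on both sides were optimised at B3LYP-D3(BJ)/def2-SVP, and every further level is a single point on those geometries. The level here is B3LYP-D3(BJ)/def2-SVP in the gas phase and the kind of energy electronic energy, save where another is named; a barrier is measured from the reactant at its lowest located minimum.

How high is the barrier at the geometry's own level? The calculation finds a 24.5 kcal/mol barrier above the reactant at its lowest located minimum, in electronic energy at B3LYP-D3(BJ)/def2-SVP in the gas phase. And the two ends of the step? For these there is a reaction energy of 13.2 kcal/mol between the reactant and the product, each at its lowest located minimum, in electronic energy at B3LYP-D3(BJ)/def2-SVP in the gas phase.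

Can those numbers be taken at face value once the functional changes and the basis set stays? What does PBE0-D3(BJ)/def2-SVP give on these structures? The saddle point comes out with a 28.4 kcal/mol barrier above the reactant at its lowest located minimum, in electronic energy at PBE0-D3(BJ)/def2-SVP//B3LYP-D3(BJ)/def2-SVP in the gas phase. The two ends stand apart by a reaction energy of 17.9 kcal/mol between the reactant and the product, each at its lowest located minimum, in electronic energy at PBE0-D3(BJ)/def2-SVP//B3LYP-D3(BJ)/def2-SVP in the gas phase. Set against B3LYP-D3(BJ)/def2-SVP, PBE0-D3(BJ)/def2-SVP//B3LYP-D3(BJ)/def2-SVP raises the barrier, counted from the reactant at its lowest located minimum, by 3.9 kcal/mol, both in electronic energy in the gas phase.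

Now the basis set alone changes: what does PBE0-D3(BJ)/def2-TZVP give? This single point yields a 28.9 kcal/mol barrier above the reactant at its lowest located minimum, in electronic energy at PBE0-D3(BJ)/def2-TZVP//B3LYP-D3(BJ)/def2-SVP in the gas phase. For the two ends it yields a reaction energy of 18.0 kcal/mol between the reactant and the product, each at its lowest located minimum, in electronic energy at PBE0-D3(BJ)/def2-TZVP//B3LYP-D3(BJ)/def2-SVP in the gas phase. Set against B3LYP-D3(BJ)/def2-SVP, PBE0-D3(BJ)/def2-TZVP//B3LYP-D3(BJ)/def2-SVP raises the barrier, counted from the reactant at its lowest located minimum, by 4.4 kcal/mol, both in electronic energy in the gas phase.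

What of a different functional on the basis set of the geometry, ωB97X-D/def2-SVP? Its single point has a 30.2 kcal/mol barrier above the reactant at its lowest located minimum, in electronic energy at ωB97X-D/def2-SVP//B3LYP-D3(BJ)/def2-SVP in the gas phase. Between the ends lies a reaction energy of 17.2 kcal/mol between the reactant and the product, each at its lowest located minimum, in electronic energy at ωB97X-D/def2-SVP//B3LYP-D3(BJ)/def2-SVP in the gas phase. Set against B3LYP-D3(BJ)/def2-SVP, ωB97X-D/def2-SVP//B3LYP-D3(BJ)/def2-SVP raises the barrier, counted from the reactant at its lowest located minimum, by 5.7 kcal/mol, both in electronic energy in the gas phase.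

One level remains to be asked, ωB97M-V/def2-TZVP: what does it give on the same structures? The saddle point now stands at a 32.4 kcal/mol barrier above the reactant at its lowest located minimum, in electronic energy at ωB97M-V/def2-TZVP//B3LYP-D3(BJ)/def2-SVP in the gas phase. The ends are separated by a reaction energy of 20.2 kcal/mol between the reactant and the product, each at its lowest located minimum, in electronic energy at ωB97M-V/def2-TZVP//B3LYP-D3(BJ)/def2-SVP in the gas phase. Set against B3LYP-D3(BJ)/def2-SVP, ωB97M-V/def2-TZVP//B3LYP-D3(BJ)/def2-SVP raises the barrier, counted from the reactant at its lowest located minimum, by 7.9 kcal/mol, both in electronic energy in the gas phase.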